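Which bonds are made and broken in `COC(=O)[C:8]1=[C:6](c2ccccc2F)[CH2:2][C:4](=O)[O:7][CH2:5]1>>COC(=O)[C:8]([C:6](c1ccccc1F)=[CH2:2])=[CH2:5].O=[C:4]=[O:7]`, and what does the step look like atom by atom?

Two bonds have to break, C2-C4 and C5-O7, and no new bond is drawn between atoms that were apart. As drawn, from left to right, this step is a retro-hetero-Diels-Alder loss of carbon dioxide from a 3,6-dihydro-2-pyranone to a diene.

Start with the reactant. Its six-membered ring runs C2, C4, O7, C5, C8, C6 and back to C2, with one ring double bond, between C6 and C8. C4 is a carbonyl carbon: it carries a doubly bonded oxygen outside the ring and is singly bonded to the ring oxygen O7. C2 and C5 are methylene carbons, with two hydrogens each. C6 bears a phenyl ring with a fluorine on the carbon next to the point of attachment, and C8 bears a methyl ester group. Neither C6 nor C8 carries a hydrogen.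

Breaking C2-C4 and C5-O7 cuts the ring at two places and gives two molecules. One contains C4 with its two oxygens, and that is carbon dioxide, in which O7-C4 rises to a double bond. The other is the open chain C2, C6, C8, C5, a diene with methylene ends at C2 and C5. In it C2-C6 rises to a double bond, C8-C5 rises to a double bond, and C6-C8 drops to a single bond.

The barriers told here are electronic energies, all at B3LYP-D3(BJ)/def2-SVP; the geometries are those optimised in the gas phase, and a solvent model enters by single-point energies on them; barriers are heights above the reactant at its lowest located minimum. For this step a barrier of 38.8 kcal/mol in the gas phase stands beside one of 38.4 kcal/mol in a conductor-like polarizable continuum model of toluene, a shift of -0.4 kcal/mol with the change of medium. Across the 493 steps counted in this class, this change of medium moves the barrier by -1.2 kcal/mol in the median; -2.2 kcal/mol to -0.4 kcal/mol covers eight of ten steps; this step belongs to those counted and lies at the upper edge of that span. If a further step of this class is in question, its barrier in the gas phase less 1.2 kcal/mol stands for the one in the conductor-like model of toluene; the margin on that is 1.0 kcal/mol, the farthest that the span runs from its median; the margin takes up the spread of the shift: how near a continuum model comes to a real solvent is another matter; more than half of the median shift is margin here (1.0 kcal/mol of 1.2 kcal/mol): the direction carries to a further step, the size much less so. On the present step 38.8 kcal/mol less 1.2 kcal/mol comes out at 37.6 kcal/mol, and the calculation in the conductor-like model of toluene has 38.4 kcal/mol, and that leaves 0.8 kcal/mol, inside the margin; had nothing been taken off, only 0.4 kcal/mol would lie between the two: this step is served better without the rule.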